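Around the reacting atoms the drawing carries a trimethylsilyl group and an azide group: `C[Si](C)(C)[C:4]1=[CH:1]CCC[C@@H:2]1[N:9]=[N+:8]=[N-:5]>>C[Si](C)(C)[C:4]1=[CH:2]CCC[C@H:1]1[N:5]=[N+:8]=[N-:9]`. As drawn, from left to right, this step is a [3,3]-sigmatropic shift of an allylic azide (Winstein rearrangement). The two sides of this step are mirror images of one molecule, which a drawing without stereo marks does not show: the step is degenerate. Each side is a six-membered carbon ring with one ring double bond. On the left, the trimethylsilyl group sits on C4, a ring carbon with no hydrogen, and C4 is double-bonded to C1. C1 carries one hydrogen and has a ring methylene as its other neighbour. C2, the second ring neighbour of C4, carries one hydrogen, a ring methylene and the azide group, which is bound through N9. N8 is the central nitrogen of that group and N5 is its free end. The N5-C1 bond forms and the N9-C2 bond breaks. C2-C4 rises to a double bond and C4-C1 drops to a single bond. On the right, the azide group stands on C1, bound through N5, with N9 as its free end, and C2 carries one hydrogen at the ring double bond. C2 is a stereocentre on the left, and C1 is one on the right. Every barrier here is an electronic energy at B3LYP-D3(BJ)/def2-SVP; as its zero a barrier has the reactant at its lowest located minimum; every structure stays as optimised in the gas phase; a solvent model changes the energy alone. For this step a barrier of 23.7 kcal/mol in the gas phase stands beside one of 21.5 kcal/mol in a conductor-like polarizable continuum model of acetonitrile: a change of -2.2 kcal/mol. In the class as counted, 140 steps, a median shift of -1.7 kcal/mol is found, and a span of -2.6 kcal/mol to -0.7 kcal/mol for eight of ten; this step does not belong to those counted and lies within that span; this step carries the note above, and most steps with such a note were left out of such counts. Turning to a further step of this class, its barrier in the gas phase less 1.7 kcal/mol stands for the one in the conductor-like model of acetonitrile, in most cases within 1.0 kcal/mol, the farthest that the span runs from its median; the margin tells how well the one medium's barrier can stand in for the other's, nothing on the continuum model's accuracy; the margin of this class is larger than half of its median shift (1.0 kcal/mol against 1.7 kcal/mol): in eight of ten counted steps the barrier shifts the same way, by -2.6 kcal/mol at one end and -0.7 kcal/mol at the other. Carried out on this step, the rule gives 23.7 kcal/mol less 1.7 kcal/mol, that is 22.0 kcal/mol, while the conductor-like model of acetonitrile gives 21.5 kcal/mol, so that 0.5 kcal/mol lies between the two, inside the margin; with nothing taken off the gap would be 2.2 kcal/mol.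

How often such an estimate holds was counted on some computed cases of the class; for further cases it may hold less often.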